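`O=c1o[cH:5][cH:1][cH:4][c:9]1C(F)(F)F.CS[C:6]#[CH:2]`

The trifluoromethyl group sits on C9, and the ring carbonyl stands right next to it. The ring oxygen sits on C5. The methylthio group sits on C6, and C2 carries a hydrogen. That is what I read in the drawing: `O=c1o[cH:5][cH:1][cH:4][c:9]1C(F)(F)F.CS[C:6]#[CH:2]>>CS[C:6]1=[CH:2][C@:9]2(C(F)(F)F)C(=O)O[C@H:5]1[CH:1]=[CH:4]2`.

As drawn, from left to right, this step is a Diels-Alder reaction of a 2-pyrone with an alkyne.

The pyrone ring has six atoms. Two bonds form: C9-C2 and C5-C6. C4-C1 rises to a double bond. C9-C4 and C1-C5 drop to single bonds. C2-C6 is drawn triple on the left and double on the right. I commit to that reading and take the blind forecast next.

The forecaster reasoned that the trifluoromethyl group and the ester carbonyl would leave the ring poor in electrons. From the structures one would expect the sulfur on C6 to feed lone-pair density into the triple bond. The forecaster expected C2 to be the nucleophilic end and to reach for C9. It reasoned that such marked polarization would make C9-C2 change before C5-C6. It expected the second bond to close with no intermediate, on a path of one stage. The forecaster thought that the ring would have to give up its conjugation and the alkyne would have to bend, and it concluded that the transition state would be central. The forecaster expected the alkyne and the substituted ring to push the barrier up. It expected the push and pull between the two partners to bring the barrier back down.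

Now I need numbers. Barriers are counted from the complex of the two partners; unless something else is named they are given in electronic energy, in the gas phase, at B3LYP-D3(BJ)/def2-SVP. The bond orders are of Wiberg's kind, in the IAO basis and the charges are IAO charges.

I watch the two forming bonds, C9-C2 and C5-C6. 1% into the stretch of the path in which the bonds change, the electronic energy at B3LYP-D3(BJ)/def2-SVP in the gas phase stands at 12.8 kcal/mol above the complex of the two partners; C9-C2 is 2.60 Å long (bond order 0.06), C5-C6 is 2.68 Å long (0.05).

Where does the transition state lie? The transition state comes at 42% of the stretch of the path in which the bonds change.

How high is the climb to it? The calculation gives a barrier of 25.3 kcal/mol in electronic energy above the complex of the two partners at ωB97M-V/def2-TZVP//B3LYP-D3(BJ)/def2-SVP in the gas phase. Beside it stands a barrier of 22.9 kcal/mol in electronic energy above the complex of the two partners at B3LYP-D3(BJ)/def2-SVP in the gas phase. The blind forecast of 22.0 kcal/mol for the barrier in electronic energy above the complex of the two partners at B3LYP-D3(BJ)/def2-SVP in the gas phase lies 0.9 kcal/mol under the calculated value and counts as a hit.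

As for the position of that saddle point, the blind forecast that the transition state would be central does not hold: the two forming bonds have made 33% of their change in bond order at the transition state, on average: by that measure (under 40% early, over 60% late) it is early; where it lies on the way, in per cent of the stretch, is another measure.

Do C9-C2 and C5-C6 change together or one after the other? At the transition state, C5-C6 and C9-C2 are about equally far along. C9-C2 is half changed at 54% of the stretch of the path in which the bonds change, and C5-C6 is half changed at 52% of that stretch. The blind forecast that C9-C2 would change before C5-C6 along the path stays open: the calculation does not settle it.

Now the shape of the whole path: the forecast that the path would run in one stage holds: along the path the bonds change in one stage.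

Then I return to C9-C2 and C5-C6. 96% into the stretch of the path in which the bonds change, the electronic energy at B3LYP-D3(BJ)/def2-SVP in the gas phase stands at 16.2 kcal/mol below the complex of the two partners; C9-C2 is 1.71 Å long (bond order 0.88), C5-C6 is 1.60 Å long (0.93).

At 96% of that stretch the path is not yet at its end: the energy there lies 17.0 kcal/mol above the minimum at the product end of the path. The step carries a -33.2 kcal/mol reaction energy in electronic energy between the minima at the two ends of the path at B3LYP-D3(BJ)/def2-SVP in the gas phase.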